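`COC/[CH:4]=[CH:9]/[O:3][CH2:5]/[CH:7]=[CH:1]\C`

Six atoms carry every change of bonding in this rearrangement: C4, C9, O3, C5, C7 and C1. In the reactant `COC/[CH:4]=[CH:9]/[O:3][CH2:5]/[CH:7]=[CH:1]\C` they lie along one open chain, an enol ether joined through O3 to an allyl unit, with a methoxymethyl group on C4 and a methyl group on C1. The product `COC[C@H:4]([C@@H:1](C)[CH:7]=[CH2:5])[CH:9]=[O:3]` is an aldehyde that bears a vinyl group. Reading one structure against the other gives the list of events. C4-C1 forms and O3-C5 breaks. C9-O3 rises to a double bond, as does C5-C7. C4-C9 drops to a single bond, and so does C7-C1. Both C4 and C1 become stereocentres in the same step. At the saddle point the reacting atoms form a ring of six, and the optimised structure has it as a boat.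

What the drawn structures leave open is the energy. How high is the barrier of this boat saddle point, and how does the number depend on the level at which the energy is evaluated? The convention comes before any value: the level is B3LYP-D3(BJ)/def2-SVP in the gas phase and the energies are given in electronic energy, unless something else is named; a barrier is counted from the reactant at its lowest located minimum. The geometries of the saddle point and of the minima on both sides were optimised at that level; each further level enters as a single-point energy on those structures.

At the geometry's own level the calculation gives a barrier in electronic energy above the reactant at its lowest located minimum at B3LYP-D3(BJ)/def2-SVP in the gas phase that comes to 29.7 kcal/mol. The step comes with a -15.2 kcal/mol reaction energy in electronic energy between the separate, relaxed molecules of the two sides at B3LYP-D3(BJ)/def2-SVP in the gas phase.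

The next level keeps the name of the functional and exchanges the basis set. Here the computed values are a barrier in electronic energy above the reactant at its lowest located minimum at B3LYP-D3(BJ)/6-31G(d)//B3LYP-D3(BJ)/def2-SVP in the gas phase that comes to 29.3 kcal/mol and a -14.9 kcal/mol reaction energy in electronic energy between the separate, relaxed molecules of the two sides at B3LYP-D3(BJ)/6-31G(d)//B3LYP-D3(BJ)/def2-SVP in the gas phase. Set against the geometry's own level, going from B3LYP-D3(BJ)/def2-SVP to B3LYP-D3(BJ)/6-31G(d)//B3LYP-D3(BJ)/def2-SVP, in electronic energy in the gas phase, moves the barrier, counted from the reactant at its lowest located minimum, by 0.4 kcal/mol, which counts as about the same.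

The remaining level keeps the basis set of the optimisation and exchanges the functional. For the reaction energy it yields a -15.9 kcal/mol reaction energy in electronic energy between the separate, relaxed molecules of the two sides at PBE0-D3(BJ)/def2-SVP//B3LYP-D3(BJ)/def2-SVP in the gas phase. The saddle point then stands at a barrier in electronic energy above the reactant at its lowest located minimum at PBE0-D3(BJ)/def2-SVP//B3LYP-D3(BJ)/def2-SVP in the gas phase that comes to 33.8 kcal/mol. For this one saddle point, going from B3LYP-D3(BJ)/def2-SVP to PBE0-D3(BJ)/def2-SVP//B3LYP-D3(BJ)/def2-SVP, in electronic energy in the gas phase, raises the barrier, counted from the reactant at its lowest located minimum, by 4.1 kcal/mol.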